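At the reactant end of the path there are two separate molecules, with no bond between them. Written with labels on the reacting atoms, the whole step is `COC(=O)[N-:7]/[N+:3](C)=[N:8]/C.CO[C:1]#[CH:5]>>COC(=O)[N:7]1[N:3](C)[N:8](C)[C:1](OC)=[CH:5]1`. As drawn, from left to right, this step is a 1,3-dipolar cycloaddition of an azimine to an alkyne.

The first molecule, `COC(=O)[N-:7]/[N+:3](C)=[N:8]/C`, is a chain of three nitrogens. N7 at one end carries the formal negative charge and the methoxycarbonyl group. N3 in the middle carries the formal positive charge and a methyl group. N8 at the other end carries a methyl group and is joined to N3 by a double bond. The second molecule, `CO[C:1]#[CH:5]`, has a triple bond between C1 and C5. C1 carries the methoxy group and C5 carries the hydrogen.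

The drawing pairs the ends of the chain with the ends of the triple bond. N8 takes C1 and N7 takes C5, so two bonds form: N8-C1 and N7-C5. The product, `COC(=O)[N:7]1[CH:5]=[C:1](OC)[N:8](C)[N:3]1C`, holds a five-membered ring. Going round it, one meets N7, N3, N8, C1 and C5. N8-N3 is double in `C/[N:8]=[N+:3](\C)[N-:7]C(=O)OC` and single in the product, and C1-C5 is triple in the alkyne and double in the product. N7 and N3 carry no formal charge in the product. The methoxy group on C1, the ester group on N7 and the methyl groups on N3 and N8 stay where they are, attached to the same atoms.

The drawings give the two ends; the path between them comes from the calculation. Unless something else is named, an energy here is an electronic energy at B3LYP-D3(BJ)/def2-SVP in the gas phase, and a barrier is counted from the complex of the two partners. Charges are IAO charges and bond orders are Wiberg bond orders in the IAO basis.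

Where does the transition state lie? The transition state lies at 42% of the stretch of the path in which the bonds change. The atoms to watch there are N8 and C1, and N7 and C5. 42% into the stretch of the path in which the bonds change, the electronic energy at B3LYP-D3(BJ)/def2-SVP in the gas phase stands at 12.4 kcal/mol above the complex of the two partners; N8-C1 is 2.14 Å long (bond order 0.31), N7-C5 is 2.20 Å long (0.27).

How high is the climb to that point? The calculation arrives at a barrier in electronic energy above the complex of the two partners at B3LYP-D3(BJ)/def2-SVP in the gas phase that comes to 12.4 kcal/mol. Right beside it stands a barrier in electronic energy above the complex of the two partners at ωB97M-V/def2-TZVP//B3LYP-D3(BJ)/def2-SVP in the gas phase that comes to 17.2 kcal/mol.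

How far have the bond changes come at this point? Judged by how far the bond changes have come at the transition state, 28% on average (under 40% early, over 60% late), the transition state is early; the per cent of the stretch says where it lies on the way, which is another measure. Along the path the bonds change in one stage.

Next on the path, look again at N8-C1 and N7-C5. 75% into the stretch of the path in which the bonds change, the electronic energy at B3LYP-D3(BJ)/def2-SVP in the gas phase stands at 7.3 kcal/mol below the complex of the two partners; N8-C1 is 1.71 Å long (bond order 0.80), N7-C5 is 1.86 Å long (0.72). The point at 75% of that stretch is not the path's end: its energy stands 52.3 kcal/mol above the minimum at the product end of the path. For the whole path there is a reaction energy in electronic energy between the minima at the two ends of the path at B3LYP-D3(BJ)/def2-SVP in the gas phase that comes to -59.6 kcal/mol.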